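The question asks which bonds are made and broken in `CO[C@@H:1]1[CH:5]=[C:4](CC#N)[C:7]1=O>>CO/[CH:1]=[CH:5]/[C:4](CC#N)=[C:7]=O`, and how high the barrier of this step is. The step drawn here, read from left to right, is an electrocyclic ring opening of a cyclobutenone to a vinylketene. The bond to be broken is C7-C1, the single bond that joins the carbonyl carbon to the ring carbon bearing the methoxy group. Every other change is one of bond order between atoms already joined: C7-C4 rises to a double bond, C5-C1 rises to a double bond, and C4-C5 drops to a single bond.

The reactant is a ring of four carbon atoms holding one carbon-carbon double bond and one ketone. Going round the ring, C1 is joined to C5, C5 to C4, C4 to C7, and C7 back to C1. C1 is a stereocentre and bears the methoxy group and one hydrogen. C5 bears one hydrogen and is doubly bonded to C4. C4 bears the cyanomethyl group, whose methylene carbon stands between C4 and the cyano group. C7 bears the ketone oxygen.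

The product is an open chain. C7 is now a ketene carbon, with double bonds to C4 and to its oxygen, and C4 keeps the cyanomethyl group. The new double bond between C5 and C1 is drawn with the E geometry, and C1 is a stereocentre no longer. The cyano group and the methoxy oxygen keep their bonds as drawn.

Counted from the reactant at its lowest located minimum: electronic energies, gas phase, geometries from B3LYP-D3(BJ)/def2-SVP throughout. This step's barrier reads 22.7 kcal/mol at B3LYP-D3(BJ)/def2-SVP and 21.9 kcal/mol at B3LYP-D3(BJ)/def2-TZVP, a move by -0.8 kcal/mol. For that change the class's median is -1.3 kcal/mol over 578 steps computed alike; eight of ten lie between -2.1 kcal/mol and -0.7 kcal/mol; this step lies inside that span. What to allow for on a next step of this class computed alike: 0.8 kcal/mol around the barrier at B3LYP-D3(BJ)/def2-SVP with the class's median added, as in eight of ten or more of these steps. For this step the sum is 21.4 kcal/mol and the barrier at B3LYP-D3(BJ)/def2-TZVP 21.9 kcal/mol: 0.5 kcal/mol apart, within the allowance.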